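The bonds that have to be made and broken stand in the labelled reaction `C[C:1]([CH3:7])=[CH:6]/[CH:8]=[N:9]/c1ccc(C#N)cc1>>C[C:1](=[CH2:7])/[CH:6]=[CH:8]\[NH:9]c1ccc(C#N)cc1`: H7-N9 forms and H7-C7 breaks. The step drawn here, read from left to right, is a [1,5] sigmatropic shift of hydrogen from a methyl group, cis to the imine carbon and facing the lone pair of nitrogen, to the nitrogen of a 1-azadiene, giving a dienamine. The reactant, `C[C:1]([CH3:7])=[CH:6]/[CH:8]=[N:9]/c1ccc(C#N)cc1`, is built on the five-atom chain C7, C1, C6, C8, N9. C1 carries two methyl groups, of which C7 is the one holding H7, and C1 is double-bonded to C6. C6 and C8 each bear one hydrogen and are joined by a single bond. C8 is double-bonded to N9, and N9 bears a para-cyanophenyl ring, drawn trans to C6 across the C8-N9 double bond. In the product, `[CH2:7]=[C:1](C)/[CH:6]=[CH:8]\[NH:9]c1ccc(C#N)cc1`, N9 bears the former H7 and the para-cyanophenyl ring, and C7 is a methylene end. C7-C1 rises to a double bond and C1-C6 drops to a single bond. C6-C8 rises to a double bond, drawn with C1 and N9 cis across it, and C8-N9 drops to a single bond. Both barriers are electronic energies in the gas phase, counted from the reactant at its lowest located minimum, on geometries from B3LYP-D3(BJ)/def2-SVP. The barrier of this step: 25.5 kcal/mol at B3LYP/def2-SVP; 24.9 kcal/mol at B3LYP-D3(BJ)/def2-SVP; the move, -0.6 kcal/mol. The median move among 193 steps of its class computed alike is -0.7 kcal/mol; the middle eight tenths reach from -1.4 kcal/mol to -0.4 kcal/mol: this step lies inside that span. Take what B3LYP/def2-SVP gives for the barrier of a next step computed alike, add the class's median, and the result estimates the B3LYP-D3(BJ)/def2-SVP barrier within an allowance of 0.7 kcal/mol: the sum lay that near in eight of ten or more of the steps counted. This step's own barriers, 25.5 kcal/mol at B3LYP/def2-SVP and 24.9 kcal/mol at B3LYP-D3(BJ)/def2-SVP, differ by 0.6 kcal/mol; the sum with the median is 24.8 kcal/mol, 0.1 kcal/mol the distance left: within the allowance. This step is one of the 193 steps counted.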